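`Cl[C:9]1=[C:8](C2OCCO2)[O:4][C:5](=[O:1])[C:10]1=[O:2]>>[O+:1]#[C-:5].Cl[C:9]([C:8](C1OCCO1)=[O:4])=[C:10]=[O:2]`

`CC(C)[C:8]1=[C:9](Cl)[C:10](=[O:2])[C:5](=[O:1])[O:4]1>>CC(C)[C:8]([C:9](Cl)=[C:10]=[O:2])=[O:4].[C-:5]#[O+:1]`

The two reactions drawn here belong to one class: read from left to right, each is a loss of carbon monoxide from a furan-2,3-dione to an alpha-oxoketene.

Same in the 1,3-dioxolan-2-yl member and the isopropyl member: the reactant is a five-membered ring of four carbons and one oxygen, carrying a chlorine and two carbonyl groups. Now the labels. O4 is the ring oxygen. C5 is bonded to O4 and C10 and carries O1 as its carbonyl oxygen. C10 carries O2 as its carbonyl oxygen and is bonded to C9. C9 bears the chlorine and is double-bonded to C8, and C8 is bonded to O4. Two bonds break, O4-C5 and C5-C10, and none forms. C5 leaves with O1 as carbon monoxide, one of the two products, and C5-O1 rises to a triple bond. The rest of the ring opens into a chain: O4-C8 rises to a double bond, C9-C8 drops to a single bond, C10-C9 rises to a double bond. That chain is the other product, the alpha-oxoketene, with C8 as its ketone carbon and C10 as its ketene carbon. The one group that is changed sits on C8: 1,3-dioxolan-2-yl in one member, isopropyl in the other. C8 is an end of neither broken bond; it is next to O4, an end of O4-C5.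

The energies in both media rest on the geometries optimised in the gas phase; electronic energy and the level B3LYP-D3(BJ)/def2-SVP hold for every barrier here; no lower barrier is named where the two lie within 1.0 kcal/mol; the two barriers have one kind of zero: the reactant at its lowest located minimum.

The barriers in the gas phase are 30.1 kcal/mol for the 1,3-dioxolan-2-yl member and 30.7 kcal/mol for the isopropyl member; the gap, 0.6 kcal/mol, is too close to call.

In a conductor-like polarizable continuum model of acetonitrile the calculation gives 32.6 kcal/mol for the 1,3-dioxolan-2-yl member and 34.2 kcal/mol for the isopropyl member; the 1,3-dioxolan-2-yl member's is the lower by 1.6 kcal/mol.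

With the change of medium the 1,3-dioxolan-2-yl member's barrier moves by +2.5 kcal/mol and the isopropyl member's by +3.5 kcal/mol; the gap between the two, counted as the isopropyl member's barrier less the 1,3-dioxolan-2-yl member's, changes from +0.6 kcal/mol to +1.6 kcal/mol, by 1.0 kcal/mol.

Across 345 counted pairs of 238 reactions in this class, barriers move by 3.0 kcal/mol in the median, gaps by 0.4 kcal/mol, each taken without its sign; in eight of ten pairs the gap moves by 0.9 kcal/mol at most; where the gap is called in the gas phase, in 196 pairs, the order holds in the conductor-like model of acetonitrile in 183, turns in none and is too close to call in 13; this pair is among those counted.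

If a further pair of this class is in question, the gap in the gas phase stands for the gap in the conductor-like model of acetonitrile, give or take 0.9 kcal/mol in eight cases of ten; a single barrier is another matter: its median move, 3.0 kcal/mol, is at least twice the gap's, 0.4 kcal/mol; none of these numbers says how accurate the continuum model is.

This pair's own move of the gap, 1.0 kcal/mol, lies beyond the 0.9 kcal/mol of eight in ten; the order of the two is too close to call in the gas phase and called in the conductor-like model of acetonitrile, with the 1,3-dioxolan-2-yl member the lower.

How often such an estimate holds was counted on some computed cases of the class; for further cases it may hold less often.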